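Student: How does `N[CH:4]1[CH2:7][CH:8]1[C-:6]=[NH2+:3]` come apart into `C=CN` and `C#CN`, and what happens to the ring bonds on the way?

Tutor: Start with the bonds. C4-C8 breaks, and C7-C8 breaks as well. Both belong to the three-membered ring drawn in `N[CH:4]1[CH2:7][CH:8]1[C-:6]=[NH2+:3]`, whose corners are C4, C7 and C8. C4 carries an amino group, C7 is a methylene corner, and C8 carries the side chain, in which C6 has a formal negative charge and N3 a formal positive one. Once both ring bonds at C8 are gone, C4 and C7 stay joined to each other, and C4-C7 rises to a double bond in `N[CH:4]=[CH2:7]`. C8 leaves with C6 and N3. In `[C:6]([NH2:3])#[CH:8]` the formal charges have vanished, the link from C6 to C8 is drawn triple, and N3 is a plain amino nitrogen. The whole change is `N[CH:4]1[CH2:7][CH:8]1[C-:6]=[NH2+:3]>>N[CH:4]=[CH2:7].[C:6]([NH2:3])#[CH:8]`.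

That leaves three things open. Do the two ring bonds at C8 go at once, or one and then the other? Where on the path does the transition state lie? And how high is the barrier?

Two conventions before we walk along the path. For the energies, the level is B3LYP-D3(BJ)/def2-SVP in the gas phase and the energies are given in electronic energy, unless something else is named; a barrier is counted from the minimum at the reactant end of the path. For the bonds, charges are IAO charges and bond orders are Wiberg bond orders in the IAO basis.

Now follow the stretch in which the bonds change, and keep your eye on C8 and its two ring neighbours, C4 and C7. Compare the two distances and the two bond orders in the middle of the stretch: at 50% of the stretch of the path in which the bonds change the electronic energy at B3LYP-D3(BJ)/def2-SVP in the gas phase is 30.4 kcal/mol above the minimum at the reactant end of the path, with C4-C8 at 2.33 Å (bond order 0.24), C7-C8 at 1.64 Å (0.83).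

How do the two bonds stand in sequence, then? According to the calculation, along the path C4-C8 changes before C7-C8.

Where is the top of the path? In the computed profile the transition state comes at 66% of the stretch of the path in which the bonds change. The climb to that point comes out as a barrier of 35.3 kcal/mol in electronic energy above the minimum at the reactant end of the path at B3LYP-D3(BJ)/def2-SVP in the gas phase. A second energy evaluation on the same geometries gives a barrier of 44.5 kcal/mol in electronic energy above the minimum at the reactant end of the path at ωB97M-V/def2-TZVP//B3LYP-D3(BJ)/def2-SVP in the gas phase.

Beyond the top, look at what still ties C8 to the other two carbons, and at where the energy stands once the two fragments are all but drawn as in the products. Near the product end of the stretch, at 99% of the stretch of the path in which the bonds change the electronic energy at B3LYP-D3(BJ)/def2-SVP in the gas phase is 20.1 kcal/mol above the minimum at the reactant end of the path, with C4-C8 at 2.73 Å (bond order 0.02), C7-C8 at 2.45 Å (0.08).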